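Read from `C[N-:7][N+:4]#[C:6]C(F)(F)F.CC(C)OC[C:5]#[CH:8]>>CC(C)OC[c:5]1[c:6](C(F)(F)F)[n:4][n:7](C)[cH:8]1`, the job is to make two new bonds, C6-C5 and N7-C8, while the triple bonds C6-N4 and C5-C8 each drop to a double bond, and no atom leaves. One partner is a short open chain of C6, N4 and N7 that carries formal charges as drawn: N4 has the plus charge and N7 the minus charge. N4 stands in the middle of the chain, with a triple bond to C6 and a single bond to N7. C6 bears a trifluoromethyl group, N7 bears a methyl group, and N4 bears no group at all. The other partner is an ether with a carbon-carbon triple bond at the end of one arm. C8 is the end carbon of that triple bond and bears one hydrogen. C5 is the inner carbon and bears a methylene group, which leads to the ether oxygen, and that oxygen bears an isopropyl group. What is new in the product is a ring of five atoms, and it carries no formal charges as drawn.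

We have computed 33 reactions of this reaction's class ourselves and counted them into a card (the numbers of one class's reactions, counted together); as drawn, each of them is a 1,3-dipolar cycloaddition of a nitrile imine to an alkyne; without exception they pair a nitrile imine with a terminal alkyne; the card takes, of each reaction, the path that bonds the substituted carbon of the alkyne to the carbon end of the dipole; their size: 10 to 15 non-hydrogen atoms in all. All energies here are electronic, at ωB97M-V/def2-TZVP//B3LYP-D3(BJ)/def2-SVP in the gas phase, and a barrier is measured from the separated molecules. The card's barriers have a median of 5.5 kcal/mol; eight of ten lie between 1.5 kcal/mol and 9.4 kcal/mol. With each member left out in turn, the median of the others misses its barrier by 2.3 kcal/mol on the mean and comes within two kcal/mol for 52% of them. The card's estimate for this reaction, made without it, comes to 5.4 kcal/mol. This reaction's calculated barrier is 7.1 kcal/mol. Against the card's middle eight tenths this barrier lies inside the span. By 1.7 kcal/mol the estimate is too low: a miss smaller than the card's mean error, 2.3 kcal/mol. At the saddle point, for C6-C5 the card's middle eight tenths run from 2.32 Å to 2.47 Å, the card's estimate is 2.36 Å, the calculated length 2.36 Å; for N7-C8 the card's middle eight tenths run from 2.28 Å to 2.45 Å, the card's estimate is 2.37 Å, the calculated length 2.43 Å.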